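Notes to self on this step. Start at the reactant end of the path, with the reaction as drawn: `C[C:8]#[N+:7][N-:6]/[CH:4]=[N:1]/C(F)(F)F>>C[c:8]1[n:7][n:6][cH:4][n:1]1C(F)(F)F`. The step drawn here, read from left to right, is a ring closure of an N-imidoyl nitrile imine to a 4H-1,2,4-triazole.

Walk along the reactant from the left. C8 carries the methyl group and is triple-bonded to N7. N7 holds the formal plus charge, and N6, bonded to it, holds the formal minus charge. N6 is singly bonded to C4, the carbon with a hydrogen on it. C4 is double-bonded to N1, and N1 carries the trifluoromethyl group. So C8 and N1 are the two ends of a chain of five atoms, C8, N7, N6, C4, N1, and in the reactant they share no bond.

On the right, C8-N1 is the new bond, the one bond that forms in this step, and it closes the chain on itself. The product `C[c:8]1[n:7][n:6][cH:4][n:1]1C(F)(F)F` has a five-membered ring and no formal charges. The methyl group and the trifluoromethyl group stay outside the ring, on C8 and N1, and C4 keeps its hydrogen. As drawn in the ring, N6-C4 rises to a double bond and C4-N1 drops to a single bond. C8-N7, triple on the left, is a ring bond on the right.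

Barriers are counted from the minimum at the reactant end of the path; unless something else is named they are given in electronic energy, in the gas phase, at B3LYP-D3(BJ)/def2-SVP. Bond orders are Wiberg bond orders in the IAO basis. Along the path the bonds change in one stage.

Three things are still open, and I take them along the path. Where does the transition state lie? The transition state lies at 17% of the stretch of the path in which the bonds change. How far has the bond change come there? Judged by how far the bond change has come at the transition state, 12% (under 40% early, over 60% late), the transition state is early; the per cent of the stretch says where it lies on the way, which is another measure. How high is the climb to it? The climb comes out as a barrier of 6.9 kcal/mol in electronic energy above the minimum at the reactant end of the path at B3LYP-D3(BJ)/def2-SVP in the gas phase. Beside it stands a barrier of 5.0 kcal/mol in electronic energy above the minimum at the reactant end of the path at ωB97M-V/def2-TZVP//B3LYP-D3(BJ)/def2-SVP in the gas phase.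

Now the closing bond, C8-N1. 26% into the stretch of the path in which the bonds change, the electronic energy at B3LYP-D3(BJ)/def2-SVP in the gas phase stands at 6.6 kcal/mol above the minimum at the reactant end of the path; C8-N1 is 2.30 Å long (bond order 0.25). At what point of the stretch is C8-N1 half changed? C8-N1 is half changed at 56% of the stretch of the path in which the bonds change. Back to the atoms C8 and N1. 75% into the stretch of the path in which the bonds change, the electronic energy at B3LYP-D3(BJ)/def2-SVP in the gas phase stands at 10.8 kcal/mol below the minimum at the reactant end of the path; C8-N1 is 1.72 Å long (bond order 0.84). The point at 75% of that stretch is not the path's end: its energy stands 30.6 kcal/mol above the minimum at the product end of the path. The step has a reaction energy in electronic energy between the minima at the two ends of the path at B3LYP-D3(BJ)/def2-SVP in the gas phase that comes to -41.4 kcal/mol.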